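A: The step as drawn is `c1c[n:8]2[c:2]([n:1]1)[CH2:7]C2>>C(=C/[N:8]1C[CH2:7]1)/[N+:1]#[C-:2]`. On the left, C2 carries N1, N8 and the methylene carbon C7. N8 and C2 are shared by a five-membered ring and a four-membered ring, and C7 belongs to the four-membered ring, with a second methylene group closing it onto N8.

B: And on the right?

A: N8 stands in a three-membered ring with C7 and that second methylene group, and it also carries an alkene carbon. The other alkene carbon bears N1, and N1 and C2 form an isocyano group, with a formal plus charge on N1 and a formal minus charge on C2.

B: Which bonds have to change?

A: C7-N8 forms, while C7-C2 and C2-N8 break. C2-N1 is drawn as a triple bond on the right.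

B: That leaves three questions. How high is the saddle point for this change, what is the energy between the two ends, and how far do those numbers differ from level to level?

A: The saddle point and the minima on both sides were optimised at B3LYP-D3(BJ)/def2-SVP; each other level is a single point on those geometries. At the saddle point, three of the four labelled atoms form a ring, and a bond that changes lies outside it.

B: Start with the level of the geometries, then.

A: Unless something else is named, an energy here is an electronic energy at B3LYP-D3(BJ)/def2-SVP in the gas phase, and a barrier is counted from the minimum at the reactant end of the path. For this step the calculation gives an 85.7 kcal/mol barrier in electronic energy above the minimum at the reactant end of the path at B3LYP-D3(BJ)/def2-SVP in the gas phase.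

B: And the two ends?

A: The step comes with a 36.6 kcal/mol reaction energy in electronic energy between the minima at the two ends of the path at B3LYP-D3(BJ)/def2-SVP in the gas phase.

B: What does the next single point give for the barrier?

A: That single point yields an 83.1 kcal/mol barrier in electronic energy above the minimum at the reactant end of the path at M06-2X/def2-TZVP//B3LYP-D3(BJ)/def2-SVP in the gas phase. For the two ends it has a 32.5 kcal/mol reaction energy in electronic energy between the minima at the two ends of the path at M06-2X/def2-TZVP//B3LYP-D3(BJ)/def2-SVP in the gas phase. Set against B3LYP-D3(BJ)/def2-SVP, M06-2X/def2-TZVP//B3LYP-D3(BJ)/def2-SVP lowers the barrier, counted from the minimum at the reactant end of the path, by 2.6 kcal/mol, both in electronic energy in the gas phase.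

B: And the remaining single point?

A: Here the barrier comes out as an 83.9 kcal/mol barrier in electronic energy above the minimum at the reactant end of the path at ωB97M-V/def2-TZVP//B3LYP-D3(BJ)/def2-SVP in the gas phase. The two ends are separated by a 36.7 kcal/mol reaction energy in electronic energy between the minima at the two ends of the path at ωB97M-V/def2-TZVP//B3LYP-D3(BJ)/def2-SVP in the gas phase. Set against B3LYP-D3(BJ)/def2-SVP, ωB97M-V/def2-TZVP//B3LYP-D3(BJ)/def2-SVP lowers the barrier, counted from the minimum at the reactant end of the path, by 1.9 kcal/mol, both in electronic energy in the gas phase.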